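`CC(C)(c1c(F)c(F)c(F)c(F)c1F)[C:9]#[CH:2].C[B:6](Cl)[Cl:1]`

The terminal alkyne carbon C2 carries a single hydrogen, while its neighbour C9 carries a quaternary carbon bearing two methyl groups and a pentafluorophenyl ring. The boron atom B6 carries a methyl group and two chlorine atoms, one of which is Cl1. The reaction as drawn is `CC(C)(c1c(F)c(F)c(F)c(F)c1F)[C:9]#[CH:2].C[B:6](Cl)[Cl:1]>>CC(C)(c1c(F)c(F)c(F)c(F)c1F)/[C:9](=[CH:2]/[Cl:1])[B:6](C)Cl`. The step drawn here, read from left to right, is a haloboration of an alkyne, boron and the halogen adding to one side over four centres. Reading the two sides, C9-B6 forms, C2-Cl1 forms and B6-Cl1 breaks, so two bonds form and one breaks. C9-C2 is drawn as a triple bond on the left and as a double bond on the right. In the product, boron keeps its methyl group and its second chlorine atom and stands on C9, and C2 keeps its hydrogen and bears Cl1.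

The saddle point of this step and the minima on both sides were optimised at B3LYP-D3(BJ)/def2-SVP in the gas phase, and every other level named below is a single point on those structures. How high is the barrier at the level of the optimisation, what is the reaction energy there, and how far do these numbers differ at the other levels? What follows is electronic energy at B3LYP-D3(BJ)/def2-SVP in the gas phase, with each barrier counted from the separated molecules, wherever nothing else is named. The step has a barrier of 14.6 kcal/mol above the separated molecules, in electronic energy at B3LYP-D3(BJ)/def2-SVP in the gas phase. Over the whole step the calculation finds a reaction energy that comes to -18.2 kcal/mol between the separate, relaxed molecules of the two sides, in electronic energy at B3LYP-D3(BJ)/def2-SVP in the gas phase.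

The single points begin with B3LYP/def2-SVP. This calculation yields a barrier of 26.8 kcal/mol above the separated molecules, in electronic energy at B3LYP/def2-SVP//B3LYP-D3(BJ)/def2-SVP in the gas phase. For the whole step it yields a reaction energy that comes to -7.3 kcal/mol between the separate, relaxed molecules of the two sides, in electronic energy at B3LYP/def2-SVP//B3LYP-D3(BJ)/def2-SVP in the gas phase. In electronic energy in the gas phase, the change from B3LYP-D3(BJ)/def2-SVP to B3LYP/def2-SVP//B3LYP-D3(BJ)/def2-SVP raises the barrier, counted from the separated molecules, by 12.2 kcal/mol.

What does PBE0-D3(BJ)/def2-SVP give? The step now has a barrier of 12.1 kcal/mol above the separated molecules, in electronic energy at PBE0-D3(BJ)/def2-SVP//B3LYP-D3(BJ)/def2-SVP in the gas phase. Its two sides are separated by a reaction energy that comes to -20.9 kcal/mol between the separate, relaxed molecules of the two sides, in electronic energy at PBE0-D3(BJ)/def2-SVP//B3LYP-D3(BJ)/def2-SVP in the gas phase. In electronic energy in the gas phase, the change from B3LYP-D3(BJ)/def2-SVP to PBE0-D3(BJ)/def2-SVP//B3LYP-D3(BJ)/def2-SVP lowers the barrier, counted from the separated molecules, by 2.5 kcal/mol.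

The next functional comes with two basis sets, and ωB97X-D/def2-SVP is taken up first. Here the step has a barrier of 16.9 kcal/mol above the separated molecules, in electronic energy at ωB97X-D/def2-SVP//B3LYP-D3(BJ)/def2-SVP in the gas phase. Its two sides are separated by a reaction energy that comes to -18.2 kcal/mol between the separate, relaxed molecules of the two sides, in electronic energy at ωB97X-D/def2-SVP//B3LYP-D3(BJ)/def2-SVP in the gas phase. In electronic energy in the gas phase, the change from B3LYP-D3(BJ)/def2-SVP to ωB97X-D/def2-SVP//B3LYP-D3(BJ)/def2-SVP raises the barrier, counted from the separated molecules, by 2.3 kcal/mol.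

The second basis set gives ωB97X-D/6-311+G(d,p). The step then has a barrier of 19.2 kcal/mol above the separated molecules, in electronic energy at ωB97X-D/6-311+G(d,p)//B3LYP-D3(BJ)/def2-SVP in the gas phase. Its two sides are separated by a reaction energy that comes to -15.4 kcal/mol between the separate, relaxed molecules of the two sides, in electronic energy at ωB97X-D/6-311+G(d,p)//B3LYP-D3(BJ)/def2-SVP in the gas phase. In electronic energy in the gas phase, the change from B3LYP-D3(BJ)/def2-SVP to ωB97X-D/6-311+G(d,p)//B3LYP-D3(BJ)/def2-SVP raises the barrier, counted from the separated molecules, by 4.6 kcal/mol.

One further single point closes the series. The step has a barrier of 17.9 kcal/mol above the separated molecules, in electronic energy at M06-2X/6-31G(d)//B3LYP-D3(BJ)/def2-SVP in the gas phase. Its two sides are separated by a reaction energy that comes to -16.5 kcal/mol between the separate, relaxed molecules of the two sides, in electronic energy at M06-2X/6-31G(d)//B3LYP-D3(BJ)/def2-SVP in the gas phase. In electronic energy in the gas phase, the change from B3LYP-D3(BJ)/def2-SVP to M06-2X/6-31G(d)//B3LYP-D3(BJ)/def2-SVP raises the barrier, counted from the separated molecules, by 3.3 kcal/mol.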